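I begin at the reactant end of the path, with two separate molecules. The step as drawn is `C[Si](C)(C)[CH:4]=[N+:5]=[N-:2].FC(F)[C:1]#[CH:6]>>C[Si](C)(C)[C@@H:4]1[N:5]=[N:2][CH:6]=[C:1]1C(F)F`. As drawn, from left to right, this step is a 1,3-dipolar cycloaddition of a diazo compound to an alkyne.

I take the diazo compound. Its chain runs C4, N5, N2. C4 bears the trimethylsilyl group and one hydrogen. N5 sits in the middle with a formal plus charge. N2 stands at the end with a formal minus charge. Now I take the alkyne. C1 and C6 are its two triple-bonded carbons. C1 bears the difluoromethyl group. C6 bears one hydrogen.

Now the right-hand side. I trace the ring there: C4, N5, N2, C6, C1, and back to C4. That makes five atoms. Two bonds form to close it. C4-C1 forms between the carbon of the diazo compound and the substituted alkyne carbon. N2-C6 forms between the end nitrogen and the alkyne carbon that bears the hydrogen. I check what else the drawing demands. C4-N5 is double on the left and single on the right. C1-C6 is triple on the left and double on the right. C4 keeps its silyl group and its hydrogen, and it ends up with four single bonds.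

That settles the bookkeeping. I commit to these atoms, and now I need numbers. I fix the terms for them: the level is B3LYP-D3(BJ)/def2-SVP in the gas phase, the energies are given in electronic energy and a barrier is counted from the complex of the two partners, unless something else is named. For the bonds, bond orders are Wiberg bond orders in the IAO basis.

The drawing leaves the energies open, so I start with position. Where does the transition state lie on the path? The transition state is reached at 33% of the stretch of the path in which the bonds change. I look at C4-C1 and N2-C6 at that spot. 33% into the stretch of the path in which the bonds change, the electronic energy at B3LYP-D3(BJ)/def2-SVP in the gas phase stands at 14.0 kcal/mol above the complex of the two partners; C4-C1 is 2.24 Å long (bond order 0.31), N2-C6 is 2.29 Å long (0.28).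

How high is the climb as a barrier? The calculation gives a 14.0 kcal/mol barrier above the complex of the two partners, in electronic energy at B3LYP-D3(BJ)/def2-SVP in the gas phase. Beside it I set a 16.3 kcal/mol barrier above the complex of the two partners, in electronic energy at ωB97M-V/def2-TZVP//B3LYP-D3(BJ)/def2-SVP in the gas phase.

How do I class this transition state? Early or late is judged here by the bond orders: on average the two forming bonds have come 25% of their way at the transition state (early under 40%, late over 60%), which makes it early; the place on the way, in per cent of the stretch, is a second measure. Along the path the bonds change in one stage.

I stay with C4-C1 and N2-C6 and go on along the path. 99% into the stretch of the path in which the bonds change, the electronic energy at B3LYP-D3(BJ)/def2-SVP in the gas phase stands at 47.4 kcal/mol below the complex of the two partners; C4-C1 is 1.51 Å long (bond order 1.05), N2-C6 is 1.48 Å long (1.11). The path goes on beyond the point at 99% of that stretch: the energy there is still 6.7 kcal/mol above the minimum at the product end of the path. I close with a reaction energy that comes to -54.1 kcal/mol between the minima at the two ends of the path, in electronic energy at B3LYP-D3(BJ)/def2-SVP in the gas phase.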